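`O=[C:2]([N:3]=[N+:7]=[N-:6])[C:8](F)(F)F>>[N:6]#[N:7].O=[C:2]=[N:3][C:8](F)(F)F`

`CO[CH:8](OC)[C:2](=O)[N:3]=[N+:7]=[N-:6]>>CO[CH:8](OC)[N:3]=[C:2]=O.[N:7]#[N:6]`

The two reactions drawn here belong to one class: read from left to right, each is a Curtius rearrangement.

The single change between the two structures is the group on the carbonyl carbon C2: a trifluoromethyl group in the trifluoromethyl member, with three fluorine atoms on C8, and a dimethoxymethyl group in the dimethoxymethyl member, with one hydrogen atom and two methoxy groups on C8. Each reactant is an acyl azide: C2 carries a doubly bonded oxygen atom, the varied group through C8, and the azide chain through N3, which runs on to N7 and ends at N6. C8 is itself a reacting atom, so the varied group stands directly on the bonds that change: the C8-C2 bond breaks and the C8-N3 bond forms, which carries the group from C2 onto the neighbouring N3. In the same step the N3-N7 bond breaks, and N7 and N6 leave as dinitrogen. The C2-N3 bond rises to a double bond, and the N6-N7 bond to a triple bond. The oxygen atom stays on C2, and the substituents of C8 stay on C8. Each reaction gives dinitrogen and an isocyanate, in which C2 is doubly bonded to oxygen and to N3, and N3 carries C8: trifluoromethyl isocyanate from the trifluoromethyl member, dimethoxymethyl isocyanate from the dimethoxymethyl member.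

The two barriers have one kind of zero: the reactant at its lowest located minimum; both kinds of energy are asked on one set of geometries, optimised at B3LYP-D3(BJ)/def2-SVP, with the harmonic frequencies from there; no lower barrier is named where the two lie within 1.0 kcal/mol; the numbers compared are barriers at B3LYP-D3(BJ)/def2-SVP in the gas phase; for the free energies every molecule counts as an ideal gas at 1 atm and 298.15 K.

In electronic energy the calculation gives 41.0 kcal/mol for the trifluoromethyl member and 33.9 kcal/mol for the dimethoxymethyl member; between the two lies a gap of 7.1 kcal/mol, the dimethoxymethyl member being the lower.

The trifluoromethyl member comes to a barrier of 36.5 kcal/mol in free energy, the dimethoxymethyl member to one of 30.8 kcal/mol: the dimethoxymethyl member has the lower one, by 5.7 kcal/mol.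

The trifluoromethyl member's barrier moves by -4.5 kcal/mol from electronic energy to free energy, the dimethoxymethyl member's by -3.1 kcal/mol; the gap, the dimethoxymethyl member's barrier less the trifluoromethyl member's, goes from -7.1 kcal/mol to -5.7 kcal/mol: a move of 1.4 kcal/mol.

Among 297 counted pairs that 203 reactions of the class form, barriers move by 3.7 kcal/mol in the median, gaps by 0.4 kcal/mol, each taken without its sign; in eight of ten pairs the gap moves by 0.6 kcal/mol at most; among the 146 pairs with a called gap in electronic energy the order is the same in free energy for 126, the other way round for none and too close to call for 20; the count holds this pair too.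

As for a further pair of this class, the gap in free energy is estimated as the gap in electronic energy, plus or minus 0.6 kcal/mol in eight cases of ten; the barriers themselves move at least twice as far: 3.7 kcal/mol in the median against 0.4 kcal/mol; how true the harmonic treatment is lies outside these numbers.

This pair's own move of the gap, 1.4 kcal/mol, lies beyond the 0.6 kcal/mol of eight in ten; the order of the two holds, with the dimethoxymethyl member the lower in electronic energy as in free energy.

How often such an estimate holds was counted on some computed cases of the class; for further cases it may hold less often.

B3LYP-D3(BJ)/def2-SVP puts the electronic barriers too high: on the same geometries ωB97M-V/def2-TZVP gives 32.3 kcal/mol for the trifluoromethyl member and 29.9 kcal/mol for the dimethoxymethyl member. In free energy, by the same corrections as above, they become 27.8 kcal/mol for the trifluoromethyl member and 26.8 kcal/mol for the dimethoxymethyl member, so there the two barriers are too close to rank.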